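The ring in which the bonds change has five atoms, and the reaction as drawn shows which ones: `[CH:9]#[N+:2][O-:5].CCN(C)[C:4]#[N:3]>>CCN(C)[c:4]1[o:5][n:2][cH:9][n:3]1`. The step drawn here, read from left to right, is a 1,3-dipolar cycloaddition of a nitrile oxide to a nitrile. In the nitrile oxide, C9 carries the one hydrogen and is bonded to N2, which has the positive formal charge and carries O5 with the negative one. In the nitrile partner, the cyano group, C4 bonded to N3, sits on a nitrogen bearing an ethyl group and a methyl group. C9-N3 and O5-C4 are the new bonds. The drawn product closes the ring through C4, O5, N2, C9 and N3, and the nitrogen with its ethyl and methyl groups stays on C4.

Someone planning this reaction wants one number for the barrier, and the calculation offers several, all for the same saddle point. How high is the climb to it? Does that height stay put from one kind of energy to the next? Does it stay put when the count begins somewhere else?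

A height needs a convention. Barriers are counted from the separated molecules; unless something else is named they are given in electronic energy, in the gas phase, at ωB97M-V/def2-TZVP//B3LYP-D3(BJ)/def2-SVP. For this saddle point the calculation finds a barrier of 13.9 kcal/mol in electronic energy above the separated molecules at ωB97M-V/def2-TZVP//B3LYP-D3(BJ)/def2-SVP in the gas phase. Zero-point energy is the next thing to bring in, and with it comes a barrier of 15.2 kcal/mol in electronic energy with zero-point energy above the separated molecules at ωB97M-V/def2-TZVP//B3LYP-D3(BJ)/def2-SVP in the gas phase. Enthalpy is the kind after that, with a barrier of 14.3 kcal/mol in enthalpy above the separated molecules at ωB97M-V/def2-TZVP//B3LYP-D3(BJ)/def2-SVP in the gas phase. Free energy follows, and there the saddle point has a barrier of 25.8 kcal/mol in free energy (harmonic, 1 atm) above the separated molecules at ωB97M-V/def2-TZVP//B3LYP-D3(BJ)/def2-SVP in the gas phase.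

The treatment of low modes after Grimme gives each vibration an entropy between that of a harmonic oscillator and that of a free rotor, nearer the rotor the softer the vibration, while zero-point energy and enthalpy stay harmonic. With that treatment the climb comes out as a barrier of 26.3 kcal/mol in free energy (low modes after Grimme, 1 atm) above the separated molecules at ωB97M-V/def2-TZVP//B3LYP-D3(BJ)/def2-SVP in the gas phase. Changing the standard state gives a barrier of 23.9 kcal/mol in free energy (harmonic, 1 M) above the separated molecules at ωB97M-V/def2-TZVP//B3LYP-D3(BJ)/def2-SVP in the gas phase. The same change with the softer treatment of the low modes gives a barrier of 24.4 kcal/mol in free energy (low modes after Grimme, 1 M) above the separated molecules at ωB97M-V/def2-TZVP//B3LYP-D3(BJ)/def2-SVP in the gas phase.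

Each of these numbers starts from the separated molecules. Where else can the count begin? The two partners also form a complex, and that minimum is a second zero. Counted from there, the calculation has a barrier of 20.2 kcal/mol in electronic energy above the complex of the two partners at ωB97M-V/def2-TZVP//B3LYP-D3(BJ)/def2-SVP in the gas phase. The same zero carries a barrier of 22.4 kcal/mol in free energy (harmonic, 1 atm) above the complex of the two partners at ωB97M-V/def2-TZVP//B3LYP-D3(BJ)/def2-SVP in the gas phase.

How far apart do the two zeros lie at the level of the geometries? Counted from the complex of the two partners the barrier in electronic energy at B3LYP-D3(BJ)/def2-SVP in the gas phase is 8.0 kcal/mol higher than counted from the separated molecules. One caution: in a basis of this size each partner borrows the other's basis functions once the two are close, which lowers the complex and the transition state by a few kcal/mol against the separated molecules (basis-set superposition).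

Where does the step lead? The path shows a -61.9 kcal/mol reaction energy in electronic energy between the minima at the two ends of the path at ωB97M-V/def2-TZVP//B3LYP-D3(BJ)/def2-SVP in the gas phase. The step has a -56.6 kcal/mol reaction energy in electronic energy between the minima at the two ends of the path at B3LYP-D3(BJ)/def2-SVP in the gas phase.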